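The forecaster could see two drawn molecules and the list of bonds that change, and nothing else: no geometry of the saddle point and no energy. The reactants are `C[C:4](=O)[OH:9]` and `C#[C:8][O:7]O`; the products are `C[C:4](=O)[O:7]O` and `C#[C:8][OH:9]`. In the reactants the hydroxyl oxygen O9 is bonded to the acyl carbon C4, and the peroxy oxygen O7 is bonded to the alkynyl carbon C8. In the products the two oxygens have changed places. C4-O7 forms and O9-C8 forms, while C4-O9 breaks and O7-C8 breaks. The reacting atoms make a ring of four atoms at the transition state.

The forecaster reasoned that an exchange of this kind between two closed-shell neutral molecules should be strongly disfavoured. It expected the alkynyl carbon to resist substitution, because an attack there would have to bend the linear alkyne. The forecaster thought that the carbonyl carbon could take up a nucleophile through its pi system. It also reasoned that acylium-like or tetrahedral character at C4 and ketene-like character at C8 should soften the climb somewhat, so it expected a barrier toward the low side of its range. The forecaster judged that the bond types are largely conserved between the two sides, so it expected a nearly thermoneutral reaction and a central transition state. For C4-O7 the forecaster expected a long contact, because it thought O7 a poor nucleophile and pictured C4 as acylium-like with both oxygens only partly attached. For O7-C8 the forecaster assumed a short bond in the reactant because of conjugation with the triple bond. It reasoned that C8 could carry both oxygens in a bent, vinyl-like arrangement, so this bond should be only moderately stretched.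

The energies are electronic energies at B3LYP-D3/TZVP in the gas phase, each side as the set optimised it, each molecule on its own: the energies and the saddle point come from the RGD1 data set, which assigned the saddle point to this reaction with a trained classifier and reports no path followed from it at a DFT level. Ours are the bond orders (Wiberg, IAO basis) and the IAO charges, at B3LYP-D3(BJ)/def2-SVP on the set's geometries.

The geometry of the four-membered ring comes before the energies. On the acyl side, the optimised saddle point has a C4-O7 distance of 2.12 Å at the transition state. For that forming bond, the forecast of 1.90 Å for C4-O7 was 0.22 Å too short. The bond that C4 gives up appears with a C4-O9 distance of 1.89 Å. At the alkynyl carbon the calculation finds an O9-C8 distance of 1.47 Å and an O7-C8 distance of 1.47 Å. The forecast of 1.60 Å for O7-C8 was 0.13 Å too long, which counts as a hit.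

The bond orders describe the same ring from another side. At C8, both oxygens are attached, with an O9-C8 bond order of 0.80 and an O7-C8 bond order of 0.81. At C4 the computed values are a C4-O7 bond order of 0.20 and a C4-O9 bond order of 0.37. As shares of the change between reactants and products: O9-C8 has made 70% of its change in bond order, and C4-O9 has made 67% of its change in bond order. For the other pair, C4-O7 has made 19% of its change in bond order, and O7-C8 has made 31% of its change in bond order. Over the whole ring, the four forming and breaking bonds have made 47% of their change in bond order on average. As to where the saddle point lies between the two sides, the blind forecast that the transition state would be central holds: this is a central transition state.

Now the energies. Between the two sides the calculation gives a reaction energy of -6.8 kcal/mol. At this level, with each molecule on its own, the reaction is more downhill than the nearly thermoneutral one the forecaster expected. The back reaction has a reverse barrier above the separate products that comes to 67.3 kcal/mol. In the forward direction the step has a 60.5 kcal/mol barrier above the separate reactants. On this height, the blind forecast of 75.0 kcal/mol for the barrier was 14.5 kcal/mol too high.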